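`[N-:9]=[N+:3]=[O:4].CC(C)(C)O[CH:8]=[C:6](C)C>>CC(C)(C)O[C@@H:8]1[O:4][N:3]=[N:9][C:6]1(C)C`

`[N-:9]=[N+:3]=[O:4].COC[CH:8]=[C:6](C)C>>COC[C@@H:8]1[O:4][N:3]=[N:9][C:6]1(C)C`

The two reactions shown share their class: either one, taken from left to right as drawn, is a 1,3-dipolar cycloaddition of nitrous oxide to an alkene.

One change separates the two drawings: the group on C8, a tert-butoxy group in the tert-butoxy member and a methoxymethyl group in the methoxymethyl member. Left-hand side, both members: nitrous oxide, its atoms in the order N9, N3, O4, plus an open-chain alkene with its double bond between C8 and C6. N9 and N3 carry formal charges there. Right-hand side, both members: one neutral molecule with no formal charges, a five-membered ring running O4, N3, N9, C6, C8 and closing back on O4. New on the right are O4-C8 and N9-C6, so two bonds form, one at each end of the nitrous oxide chain. C8-C6 drops to a single bond, and O4-N3 drops to a single bond. No pair of atoms bonded on the left ends up unbonded. On both sides the varied group stands on C8, itself an atom whose bonds change: an alkene carbon on the left, the ring carbon bonded to O4 on the right. The tert-butoxy member has its ether oxygen bonded directly to C8; in the methoxymethyl member a methylene carbon stands between C8 and the ether oxygen.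

A reaction energy is, for both members, the difference between the separate, relaxed molecules of the two sides, left-hand side subtracted from right-hand side; the structures of reactants and products were optimised once, at B3LYP-D3(BJ)/def2-SVP, and their harmonic frequencies come from that level too; two reaction energies within 1.0 kcal/mol of each other are too close to call; otherwise the more negative one is named as the lower; neither the level nor the medium changes: each number is a reaction energy at B3LYP-D3(BJ)/def2-SVP in the gas phase; the zero-point-corrected energy of a molecule is its electronic energy together with what its harmonic vibrations hold at absolute zero.

In electronic energy the tert-butoxy member shows a reaction energy of -12.8 kcal/mol, the methoxymethyl member one of -10.6 kcal/mol: the tert-butoxy member is lower in reaction energy by 2.2 kcal/mol.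

For the reaction energy in the zero-point-corrected energy the calculation returns -9.6 kcal/mol for the tert-butoxy member and -7.4 kcal/mol for the methoxymethyl member, so that the tert-butoxy member lies 2.2 kcal/mol lower.

On paper, the methoxymethyl member's reaction forwards and the tert-butoxy member's backwards add up to an exchange, whose energy is the methoxymethyl member's reaction energy less the tert-butoxy member's.

The shifts from electronic energy to the zero-point-corrected energy are +3.2 kcal/mol (the tert-butoxy member) and +3.2 kcal/mol (the methoxymethyl member): the difference stays at +2.2 kcal/mol, the same to the tenth.

For 242 counted pairs from 211 reactions of the class, signs aside, the median is 3.2 kcal/mol for a reaction energy's shift and 0.2 kcal/mol for a difference's change, and 0.3 kcal/mol bounds the change in eight pairs out of ten; ranking is possible in electronic energy for 177 pairs: in the zero-point-corrected energy the ranking comes out the same in 172, opposite in none, too close to call in 5; this pair was itself counted for the class.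

For a pair of the class that was not counted, carry the difference in electronic energy over unchanged; eight times out of ten the difference in the zero-point-corrected energy lies within 0.3 kcal/mol of that; the ranking is kept in 172 of 177 ranked pairs; one reaction energy alone shifts by 3.2 kcal/mol in the median, at least double the 0.2 kcal/mol of a difference; the counts compare one setting with the other and give no verdict on the harmonic treatment.

In this pair the difference is the same to the tenth at both settings, within the rule's 0.3 kcal/mol; the ranking is the same both times: the tert-butoxy member lies lower in electronic energy and in the zero-point-corrected energy.

How often such an estimate holds was counted on some computed cases of the class; for further cases it may hold less often.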